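A: The whole step is `O1[C@@H](CO)CN(C1=O)c1cn(cc1)C[CH:5]=[CH2:9].C1C([C:4]#[N+:6][O-:7])CCCC1>>[C@@H:5]1(Cn2ccc(N3C[C@H](CO)OC3=O)c2)[CH2:9][C:4](=[N:6][O:7]1)C1CCCCC1`. On the alkene, C9 is a terminal methylene carbon, and C5 carries the methylene group that links it to a ring nitrogen. On the other partner, C4 carries the cyclohexyl group and is triply bonded to N6, which bears O7.

B: What has to change between the two sides?

A: C9-C4 forms and C5-O7 forms, closing a ring of C4, N6, O7, C5 and C9. C9-C5 becomes a single bond, and C4-N6 becomes a double bond.

A: This is a cycloaddition of a nitrile oxide to a terminal alkene.

B: What would one expect from the structures?

A: The forecaster had the structures, the bonds that change, the method and the questions, but no number. The forecaster judged nitrile oxides to be reactive dipoles. It reasoned that the alkene would be essentially unactivated. It expected the bending of the dipole at C4 to supply the barrier. The forecaster expected contact between the two large partners to lower the energy of the transition state. It assumed that electronic energy would carry no entropy penalty.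

B: And the two new bonds?

A: The forecaster expected C9-C4 to be the tighter contact, since it judged the terminal carbon accessible. It reasoned that C4 should have the larger orbital coefficient. It expected C5-O7 to be the looser contact because C5 was substituted.

B: What does the calculation show at the transition state?

A: The optimised structure has C9-C4 of length 2.14 Å and C5-O7 at 2.33 Å at the saddle. The product has C9-C4 at 1.51 Å in the path's last minimum and C5-O7 at 1.45 Å at the product end.

A: The blind forecast of 2.24 Å for C9-C4 at the saddle ended up 0.10 Å too long. The guess of 2.38 Å for C5-O7 turned out 0.05 Å too long.

B: And the bonding at the saddle point?

A: Charges and Wiberg bond orders are from GFN2-xTB. The two new bonds show a C9-C4 bond order of 0.27 at the transition state and a C5-O7 bond order of 0.18. Beside them stand a C9-C5 bond order of 1.70, a C4-N6 bond order of 2.11 and an N6-O7 bond order of 1.35.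

B: Which partner gives electrons?

A: The substrate has given up electron density at the transition state, and the cyclohexyl nitrile oxide has taken up electron density at the transition state.

B: What is the barrier?

A: Both energies and geometries come from the neural network potential OrbMol v2. The potential mimics ωB97M-V with def2-TZVPD. A small network trained on similar steps at the potential's target DFT level corrected geometries and energies alike. Numbers mean gas-phase electronic energy, counted from the separated molecules. The climb comes out as a 7.5 kcal/mol barrier. The blind guess of 10.0 kcal/mol for the barrier came out 2.5 kcal/mol too high. The barrier is that of a single starting conformer.

B: And the product side?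

A: The step has an energy change of -53.2 kcal/mol between the separate, relaxed molecules of both sides.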